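`C=C/[CH:3]=[CH:6]\[CH:8]=[CH:1]/[CH2:9]C1CCC1`

Both reactions move one hydrogen along the same stretch of an open carbon chain. That chain has three double bonds in a row, with a methylene end on one side and a saturated carbon, C9, on the other, and in both reactions H9 travels from C9 to C3. The cyclobutyl member shows the change as drawn: `C=C/[CH:3]=[CH:6]\[CH:8]=[CH:1]/[CH2:9]C1CCC1>>C=C[CH2:3]/[CH:6]=[CH:8]\[CH:1]=[CH:9]\C1CCC1`. H9-C9 breaks and the new bond H9-C3 forms. In the same step C9-C1 rises to a double bond, C8-C6 rises to a double bond, C1-C8 drops to a single bond and C6-C3 drops to a single bond.

What differs is the group on C9. The cyclobutyl member starts from `C=C/[CH:3]=[CH:6]\[CH:8]=[CH:1]/[CH2:9]C1CCC1`, and the 4-cyanophenyl member starts from `C=C/[CH:3]=[CH:6]\[CH:8]=[CH:1]/[CH2:9]c1ccc(C#N)cc1`, which goes on to `C=C[CH2:3]/[CH:6]=[CH:8]\[CH:1]=[CH:9]\c1ccc(C#N)cc1`. The varied group therefore stands directly on an atom that loses a bond. C3, the atom that gains H9, lies at the other end of the moving stretch, with C1, C8 and C6 between them.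

Three questions are open. How high is the barrier with each group? Where does H9 stand between C9 and C3 at each transition state? Where does each step end?

Here the level is ωB97M-V/def2-TZVP//B3LYP-D3(BJ)/def2-SVP in the gas phase, energies are told in electronic energy and a barrier is measured from the reactant at its lowest located minimum, save where something else is named. For the barrier, from the cyclobutyl member to the 4-cyanophenyl member the barrier in electronic energy above the reactant at its lowest located minimum at ωB97M-V/def2-TZVP//B3LYP-D3(BJ)/def2-SVP in the gas phase goes down by 3.0 kcal/mol, from 41.9 kcal/mol to 38.9 kcal/mol.

The next place to look is the saddle point of each member. The group stands on C9. The bond to ask about next is H9-C9, and its counterpart on the other side of the moving hydrogen is H9-C3. Charges are IAO charges and bond orders are Wiberg bond orders in the IAO basis, at B3LYP-D3(BJ)/def2-SVP. Starting with the saturated ring, H9-C9 at the transition state of the cyclobutyl member, 1.43 Å, is shorter than H9-C3, 1.49 Å. For the ring with the cyano group, H9-C3 at the transition state of the 4-cyanophenyl member, 1.48 Å, is longer than H9-C9, 1.42 Å. Set side by side, the two members are about the same in the H9-C3 distance, the H9-C9 distance, the charge on H9, the charge on C9 and the charge on C3, all at the transition state. As for the place of the saddle point along the path, the transition state is central in both members.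

Then comes the end of the step. In both products C9 is a doubly bonded carbon that still carries the group, and C3 has become a saturated carbon. On the energy of that change, the reaction energy in electronic energy between the reactant and the product, each at its lowest located minimum at ωB97M-V/def2-TZVP//B3LYP-D3(BJ)/def2-SVP in the gas phase for the cyclobutyl member, 2.6 kcal/mol, is higher than that for the 4-cyanophenyl member, 0.6 kcal/mol. Read at the level of the geometries themselves, the barrier in electronic energy above the reactant at its lowest located minimum at B3LYP-D3(BJ)/def2-SVP in the gas phase for the 4-cyanophenyl member, 35.7 kcal/mol, is lower than that for the cyclobutyl member, 39.7 kcal/mol.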